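Three bonds have to be made or broken in `C[N+:8](C)(C)[N-:2][C:1](=[O:5])[c:9]1c(F)c(F)c(F)c(F)c1F>>C[N:8](C)C.Fc1c(F)c(F)[c:9]([N:2]=[C:1]=[O:5])c(F)c1F`: C9-N2 forms, while C9-C1 and N2-N8 break.

As drawn, from left to right, this step is a Curtius-type rearrangement of an N-acyl aminimide, the carbon group passing from the acyl carbon to nitrogen as the tertiary amine leaves.

What is the starting molecule? It is one molecule, neutral overall, with opposite formal charges on two neighbouring nitrogen atoms. N8 carries three methyl groups and the positive formal charge. N2, bonded to N8, carries the negative formal charge and has C1 as its other neighbour. C1 is the acyl carbon: it bears O5 through a double bond and is joined to C9 by a single bond.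

What sits on the carbon group? C9 belongs to a six-membered benzene ring and is the one ring carbon with no fluorine. The five other ring carbons each carry a fluorine atom, both neighbours of C9 among them, and the ring has no hydrogen.

What becomes of N8? As N2-N8 breaks, N8 stands free with its three methyl groups as neutral trimethylamine, and its formal charge is gone.

What does the other fragment become? The new C9-N2 bond places the ring on nitrogen, and C1-N2 rises to a double bond. N2 now bears the ring and C1, while C1 bears N2 and O5, each through a double bond. This is an isocyanate, `O=C=Nc1c(F)c(F)c(F)c(F)c1F`, with no formal charge on any atom.

Measured from the reactant at its lowest located minimum, the two barriers share one level, B3LYP-D3(BJ)/def2-SVP, which also gave geometries and harmonic frequencies; the gas counts as ideal, 1 atm, 298.15 K; in this class one molecule passes through the saddle point.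

To the electronic barrier are added the changes in zero-point energy and thermal enthalpy and the entropy term, which is minus the temperature times the change in entropy.

This step has an electronic barrier of 32.2 kcal/mol; in free energy it stands at 27.5 kcal/mol: a correction of -4.7 kcal/mol.

Taken alone the entropy term amounts to -1.9 kcal/mol; with one molecule, translation is kept and rotation nearly so, and what changes is vibration.

A median correction of -5.8 kcal/mol comes from 33 counted steps of the class; the range -6.1 kcal/mol to -5.3 kcal/mol covers four of five; the step told here lies over that range.

Take 5.8 kcal/mol off a further step's electronic barrier to estimate its barrier in free energy; of the class's counted steps at least four in five lay within the margin, 0.5 kcal/mol.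

On this step the rule predicts 26.4 kcal/mol, the calculation finds 27.5 kcal/mol, 1.1 kcal/mol away, outside the margin.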